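The forecaster thought of charge on seeing the structures: separated charges should be very poorly stabilised in the gas phase.

What are those structures? The reaction as drawn is `C[C@@:7](Oc1ccccc1)([N@H+:4]1CC=C(c2c(F)c(F)c(F)c(F)c2F)C1)[O-:3].c1[c:6](=[O:9])[nH:11]ccc1>>c1c(cccc1)O[C@@:7](C)([OH:3])[N:4]1CC=C(C1)c1c(F)c(c(F)c(c1F)F)F.[c:6]1([OH:9])cccc[n:11]1`. As drawn, the step is a proton relay by way of 2-pyridone which converts a zwitterionic tetrahedral adduct into the neutral form.

Which atoms carry what? In the substrate, C7 bears a methyl group, a phenoxy group, O3 and N4. O3 carries the negative charge. N4 carries H4 and the positive charge, and it belongs to a ring with a pentafluorophenyl group on its double bond. In the pyridone, H11 stands on N11 and O9 is double-bonded to C6. On the right of the arrow, the former H11 stands on O3 and the former H4 stands on O9, and neither product carries a formal charge. Two bonds form, O3-H11 and H4-O9. Two bonds break, N4-H4 and N11-H11.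

What did this suggest about the energy? The forecaster reasoned that the alkoxide was a strong base. It judged that the ammonium was unusually acidic, with its nitrogen on a carbon bearing two oxygens. The pentafluorophenyl ring should withdraw further electron density. Neutralising the charge separation should release a great deal of energy, and that release should outweigh the supposed cost of forming the hydroxypyridine, which the forecaster mistook for the less favoured tautomer, though in the gas phase it is slightly the more stable one. The forecaster concluded that the step should be strongly downhill with an early barrier. It expected zero-point loss in the transferring modes to flatten the profile further.

Where should the two protons stand at the transition state? The forecaster pictured two quite asynchronous transfers. The alkoxide should be so basic that it would pull H11 first. H11 should then lie essentially on O3. The remaining motion would be H4 moving towards O9. To the forecaster, the N4-H4 bond should be stretched but recognisably intact.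

What is the barrier, then? The source of geometries and energies is the neural network potential OrbMol v2. Barriers count from the minimum on the reactant side, in gas-phase free energy (1 atm, 298 K, low modes after Grimme); in that minimum the molecules form a single complex. For this step the calculation finds a barrier of 1.3 kcal/mol. The blind guess of 3.0 kcal/mol for the barrier proved 1.7 kcal/mol too high. The step as a whole has a -3.9 kcal/mol reaction energy, between the minima at either end, with the products still together as one complex. A single arrangement and conformer of the partners was followed, and a lower one is not ruled out.

What of H11, between N11 and O3? Bond orders are Wiberg's, taken from GFN2-xTB. In the reactant N11 holds this proton, with N11-H11 at 1.05 Å at the path's start, and the transition state has N11-H11 at 1.29 Å at the saddle point. On the oxygen side, the product has an O3-H11 separation of 0.99 Å at the product end of the path, and the transition state has O3-H11 of length 1.20 Å at the saddle point. The guess of 1.08 Å for O3-H11 ended up 0.12 Å too short. The saddle point also has N11-H11 with a bond order of 0.42 and O3-H11 with a bond order of 0.45.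

What of the bonds between heavy atoms around these protons? At the saddle point, C7 has C7-O3 with a bond order of 1.17 and N4-C7 with a bond order of 0.79. The pyridone ring has O9-C6 with a bond order of 1.38.

And the other proton? In the drawn reaction O9 receives H4 from N4. On the oxygen side, the product has an H4-O9 length of 1.00 Å at the end of the path, and the transition state has H4-O9 at 1.46 Å at the saddle. The saddle point also has H4-O9 with a bond order of 0.21 and N4-H4 with a bond order of 0.68. At N4, the reactant has N4-H4 at 1.04 Å at the path's start, and the transition state has N4-H4 of length 1.10 Å at the transition state. The forecast of 1.20 Å for N4-H4 was 0.10 Å too long. The potential approximates ωB97M-V/def2-TZVPD. To match DFT on steps of this kind, the energy of the saddle point was lowered by three tenths of a kcal/mol.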